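Notes to self on the nitroso shift with fragmentation. What the forecaster could see: the structures, the bonds that change, the level and the medium. What it could not see: any number of the calculation. The reaction is `O=[N:1][NH:4][CH2:8][CH2:7]O>>O=[N:1][CH2:7]O.[NH:4]=[CH2:8]`. The reactant `O=[N:1][NH:4][CH2:8][CH2:7]O` carries a nitroso group on N4, and N4 is joined through C8 to C7, which bears the hydroxyl group. In the step C7-N1 forms, C7-C8 breaks and N4-N1 breaks. The drawn products are `O=[N:1][CH2:7]O` and `[CH2:8]=[NH:4]`, and in the second of these N4 and C8 are drawn with a double bond. The four reacting atoms N1, N4, C8 and C7 close a ring of four at the transition state.

Now the reasoning from the structures alone. The forecaster reasoned that a closed four-centre shift would be costly in geometry and in orbital terms, so the barrier should be high compared with a simple polar step. The forecaster thought the bond between the two nitrogens would be weak, and it reasoned that this should bring the cost down. The forecaster held that the hydroxyl group on C7 would help the forming bond somewhat. The forecaster judged that the saturated carbon-carbon bond would be expensive to stretch. Its guess for the barrier was expected to balance these points against each other.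

On geometry, the forecaster reasoned that the migrating nitroso nitrogen would be only partly bonded to carbon, so the forming bond should be long at the saddle point. The forecaster expected the nitrogen-nitrogen bond to start short and to be stretched considerably. The forecaster pictured making and breaking as roughly midway, so the transition state should sit in the middle of the path.

Next, what the calculation gives, geometry to begin with. According to the calculation, the path has a single stage, and the saddle point has a single imaginary frequency of 460i cm-1. The ends of the path serve as reference points: the calculation gives C7-C8 at 1.54 Å at the reactant end of the path and N4-N1 at 1.32 Å. For the new bond it gives C7-N1 at 1.49 Å at the product end of the path. At the saddle point the calculation puts C7-N1 at 2.24 Å and C7-C8 at 2.25 Å and N4-N1 at 1.83 Å at the transition state.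

A convention before the bond orders: by bond order is meant the Wiberg bond order in the IAO basis, by charge the IAO charge, at B3LYP-D3(BJ)/def2-SVP. The calculation gives a C7-N1 bond order of 0.34 at the transition state and a C7-C8 bond order of 0.35. For the two nitrogens it gives an N4-N1 bond order of 0.55, and for the bond drawn double in the imine a C8-N4 bond order of 1.39. Counted as progress, C7-N1 stands at 34% of its change in bond order, while C7-C8 stands at 65% of its change in bond order. For the third bond, N4-N1 stands at 59% of its change in bond order. By the calculation, on average the three forming and breaking bonds stand at 53% of their change in bond order. A look at the imaginary mode is worth keeping too: C7-C8 makes up 62% of the stretching of the three forming and breaking bonds in the imaginary mode. The charge worth noting is the one on N4, where the calculation gives a charge of -0.17 e on N4 at the reactant end of the path and then a charge of -0.38 e on N4 at the transition state.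

Now the energies, and the convention for them: unless something else is named, an energy here is an electronic energy at ωB97M-V/def2-TZVP on geometries from B3LYP-D3(BJ)/def2-SVP in the gas phase, and a barrier is counted from the minimum at the reactant end of the path. How high is the climb? The calculation gives a barrier of 82.2 kcal/mol in electronic energy above the minimum at the reactant end of the path at ωB97M-V/def2-TZVP//B3LYP-D3(BJ)/def2-SVP in the gas phase. Checking the other functionals, the calculation finds that the same saddle point gives a barrier in electronic energy above the minimum at the reactant end of the path in the gas phase of 76.5 kcal/mol at B3LYP-D3(BJ)/def2-SVP, 82.8 kcal/mol at M06-2X/def2-TZVP and 82.2 kcal/mol at ωB97M-V/def2-TZVP. From end to end the calculation gives a reaction energy of 24.9 kcal/mol in electronic energy between the minima at the two ends of the path at ωB97M-V/def2-TZVP//B3LYP-D3(BJ)/def2-SVP in the gas phase.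

The verdicts, item by item. On the height of the climb: the blind forecast of 55.0 kcal/mol for the barrier in electronic energy above the minimum at the reactant end of the path at ωB97M-V/def2-TZVP//B3LYP-D3(BJ)/def2-SVP in the gas phase came out 27.2 kcal/mol too low. On the forming bond: the blind forecast of 2.15 Å for C7-N1 at the transition state came out 0.09 Å too short, which counts as a hit. On the nitrogen-nitrogen bond: the forecast of 2.00 Å for N4-N1 came out 0.17 Å too long. On where the saddle point lies along the path: the blind forecast that the transition state would be central holds: the saddle point is central.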